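Which bonds have to be made and which broken in `[CH2:3]=[N+:5]=[N-:8].C[C:6]1=[CH:7]C(=O)OC1=O>>C[C@:6]12C(=O)OC(=O)[C@H:7]1[N:8]=[N:5][CH2:3]2`? Two bonds form, C3-C6 and N8-C7. C3 is the methylene end of the diazo unit, N8 is its terminal nitrogen, and N5 stands between them. C6 carries a methyl group and C7 a hydrogen, and the two share the double bond of a five-membered ring that also holds two carbonyl carbons and a ring oxygen. Nothing is drawn as breaking outright: C3-N5 drops to a single bond, and C6-C7 drops to a single bond. The step drawn here, read from left to right, is a 1,3-dipolar cycloaddition of a diazo compound to an alkene.

What has to be known before a barrier for this step can be quoted? To begin with, where the structures come from. The saddle point and the minima on both sides were optimised at B3LYP-D3(BJ)/def2-SVP, and at the saddle point the reacting atoms form a ring of five atoms. Every other level here is a single point on those geometries. How high is the barrier at the level of the optimisation? What does each of the other levels do to it? And what becomes of the reaction energy? What follows is electronic energy at B3LYP-D3(BJ)/def2-SVP in the gas phase wherever nothing else is named, with each barrier counted from the separated molecules.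

The shifts come ahead of the barriers themselves. What happens on the basis set of the optimisation? Set against B3LYP-D3(BJ)/def2-SVP, B3LYP/def2-SVP//B3LYP-D3(BJ)/def2-SVP raises the barrier, counted from the separated molecules, by 7.3 kcal/mol, both in electronic energy in the gas phase. A further level stands on that same basis set, with a functional of its own, and it needs the same check. Set against B3LYP-D3(BJ)/def2-SVP, PBE0-D3(BJ)/def2-SVP//B3LYP-D3(BJ)/def2-SVP lowers the barrier, counted from the separated molecules, by 1.4 kcal/mol, both in electronic energy in the gas phase. That leaves two levels on another basis set, each again with its own functional. What is the shift for the first of them? Set against B3LYP-D3(BJ)/def2-SVP, ωB97M-V/def2-TZVP//B3LYP-D3(BJ)/def2-SVP raises the barrier, counted from the separated molecules, by 3.4 kcal/mol, both in electronic energy in the gas phase. And for the second? Set against B3LYP-D3(BJ)/def2-SVP, ωB97X-D/def2-TZVP//B3LYP-D3(BJ)/def2-SVP raises the barrier, counted from the separated molecules, by 5.6 kcal/mol, both in electronic energy in the gas phase.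

Anyone who meets a barrier for this step has to ask for the level behind the number. So what are the barriers themselves, level by level? Keeping the structures of the saddle point and of the minima on both sides as B3LYP-D3(BJ)/def2-SVP gave them, the barrier in electronic energy above the separated molecules in the gas phase is 7.8 kcal/mol at B3LYP-D3(BJ)/def2-SVP, 15.1 kcal/mol at B3LYP/def2-SVP, 6.4 kcal/mol at PBE0-D3(BJ)/def2-SVP, 11.2 kcal/mol at ωB97M-V/def2-TZVP and 13.4 kcal/mol at ωB97X-D/def2-TZVP.

The last question concerns the two ends of the step, the separate reactants and the product. The level of the optimisation comes first, with a -25.4 kcal/mol reaction energy in electronic energy between the separate, relaxed molecules of the two sides at B3LYP-D3(BJ)/def2-SVP in the gas phase. After that comes a -18.6 kcal/mol reaction energy in electronic energy between the separate, relaxed molecules of the two sides at B3LYP/def2-SVP//B3LYP-D3(BJ)/def2-SVP in the gas phase. Next comes a -33.4 kcal/mol reaction energy in electronic energy between the separate, relaxed molecules of the two sides at PBE0-D3(BJ)/def2-SVP//B3LYP-D3(BJ)/def2-SVP in the gas phase. The two remaining levels give a -31.3 kcal/mol reaction energy in electronic energy between the separate, relaxed molecules of the two sides at ωB97M-V/def2-TZVP//B3LYP-D3(BJ)/def2-SVP in the gas phase and a -28.5 kcal/mol reaction energy in electronic energy between the separate, relaxed molecules of the two sides at ωB97X-D/def2-TZVP//B3LYP-D3(BJ)/def2-SVP in the gas phase.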